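`CO[C:9]1=[CH:3][CH:6]=[C:10](C)[CH2:5][S:2](=O)(=O)[CH2:7]1`

Look at the two bonds that have to break, C5-S2 and C7-S2, in `CO[C:9]1=[CH:3][CH:6]=[C:10](C)[CH2:5][S:2](=O)(=O)[CH2:7]1>>CO[C:9](/[CH:3]=[CH:6]\[C:10](C)=[CH2:5])=[CH2:7].O=[S:2]=O`. As drawn, from left to right, this step is a cheletropic loss of sulfur dioxide from a 2,7-dihydrothiepine 1,1-dioxide to a hexa-1,3,5-triene whose middle double bond is cis along the chain. What do you have at the start? You have a seven-membered ring of six carbons and one sulfur, running C9, C3, C6, C10, C5, S2, C7 and back to C9. S2 bears two oxygens and stands between the methylene carbons C5 and C7. C5 is bonded to C10, which carries a methyl group, and C7 is bonded to C9, which carries a methoxy group. Double bonds join C9 to C3 and C6 to C10. What happens to S2? C5-S2 breaks, C7-S2 breaks, and S2 departs with its two oxygens as `O=S=O`. And the carbons? C5-C10, C9-C7 and C6-C3 each rise to a double bond, while C10-C6 and C3-C9 each drop to a single bond. C5 and C7 now stand as the two methylene ends of the open chain `C=C(C)/C=C\C(=C)OC`. The geometries come from B3LYP-D3(BJ)/def2-SVP; the barriers, electronic energies in the gas phase, count from the reactant at its lowest located minimum. +5.1 kcal/mol: by so much this step's barrier moves from B3LYP-D3(BJ)/def2-SVP, 19.4 kcal/mol, to B3LYP-D3(BJ)/def2-TZVP, 24.5 kcal/mol. In its class the 137 steps computed alike have a median move of +4.9 kcal/mol; between +4.3 kcal/mol and +5.3 kcal/mol fall eight of ten moves: this step lies inside that span. The barrier at B3LYP-D3(BJ)/def2-TZVP of a next step computed alike is estimated by its barrier at B3LYP-D3(BJ)/def2-SVP with the class's median added, give or take 0.6 kcal/mol: eight of ten or more of the steps counted came within the allowance. Before anything is added, this step's two barriers stand 5.1 kcal/mol apart; the sum with the median is 24.3 kcal/mol, 0.2 kcal/mol the distance left: within the allowance. The 137 steps counted include this step. On the same geometries the more reliable ωB97M-V/def2-TZVP gives this step a barrier of 36.2 kcal/mol.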